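Start with the groups in `Fc1ccc([C:6]#[N+:4][CH2-:3])cc1.c1coc([C:5]#[N:7])n1>>Fc1ccc([C:6]2=[N:4][CH2:3][N:7]=[C:5]2c2ncco2)cc1`. On the left, a fluorophenyl ring sits on C6, N4 stands next to C6, and the chain ends in a methylene carbon, C3. N4 carries a formal plus charge and C3 a formal minus charge. In the other partner, an oxazole ring sits on C5, and N7 is the nitrogen of the cyano group. Two new bonds form, C6-C5 and C3-N7. The product carries a five-membered ring with two nitrogens in it, and both aryl-type rings stay on as substituents.

As drawn, from left to right, this step is a 1,3-dipolar cycloaddition of a nitrile ylide to a nitrile.

How high is the climb to the saddle point? Does the answer change with the kind of energy we quote? And from where do we start counting?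

What follows is electronic energy at ωB97M-V/def2-TZVP on geometries from B3LYP-D3(BJ)/def2-SVP in the gas phase wherever nothing else is named, with each barrier counted from the separated molecules. On that convention the step has a 3.6 kcal/mol barrier in electronic energy above the separated molecules at ωB97M-V/def2-TZVP//B3LYP-D3(BJ)/def2-SVP in the gas phase.

Now go through the kinds of energy one at a time. With zero-point energy included, the step has a 4.6 kcal/mol barrier in electronic energy with zero-point energy above the separated molecules at ωB97M-V/def2-TZVP//B3LYP-D3(BJ)/def2-SVP in the gas phase. The next entry is a 4.3 kcal/mol barrier in enthalpy above the separated molecules at ωB97M-V/def2-TZVP//B3LYP-D3(BJ)/def2-SVP in the gas phase.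

The next kind is the one that enters a rate constant: the cost of reaching the transition state once heat and entropy are both counted in, at a stated temperature and standard state. For this step the calculation arrives at a 17.0 kcal/mol barrier in free energy (harmonic, 1 atm) above the separated molecules at ωB97M-V/def2-TZVP//B3LYP-D3(BJ)/def2-SVP in the gas phase. Looking at the shift on its own, going from electronic energy to free energy (harmonic, 1 atm) at B3LYP-D3(BJ)/def2-SVP in the gas phase raises the barrier, counted from the separated molecules, by 13.4 kcal/mol.

Change the handling of the low vibrations and the step shows an 18.3 kcal/mol barrier in free energy (low modes after Grimme, 1 atm) above the separated molecules at ωB97M-V/def2-TZVP//B3LYP-D3(BJ)/def2-SVP in the gas phase. Then change the standard state. The harmonic treatment gives a 15.1 kcal/mol barrier in free energy (harmonic, 1 M) above the separated molecules at ωB97M-V/def2-TZVP//B3LYP-D3(BJ)/def2-SVP in the gas phase. The Grimme treatment gives a 16.4 kcal/mol barrier in free energy (low modes after Grimme, 1 M) above the separated molecules at ωB97M-V/def2-TZVP//B3LYP-D3(BJ)/def2-SVP in the gas phase.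

All of those figures start from the two molecules apart. The partners can also sit together as a complex, and that minimum is a starting point of its own. From the complex, the step has a 9.7 kcal/mol barrier in electronic energy above the complex of the two partners at ωB97M-V/def2-TZVP//B3LYP-D3(BJ)/def2-SVP in the gas phase. The free-energy figure from the same start is a 12.3 kcal/mol barrier in free energy (harmonic, 1 atm) above the complex of the two partners at ωB97M-V/def2-TZVP//B3LYP-D3(BJ)/def2-SVP in the gas phase. How far apart do the two zeros lie? Counted from the complex of the two partners the barrier in electronic energy at B3LYP-D3(BJ)/def2-SVP in the gas phase is 7.9 kcal/mol higher than counted from the separated molecules. The depth of the complex is no sharp number here: in a double-zeta basis close partners borrow each other's basis functions, and that lowers both the complex and the transition state by a few kcal/mol against the separated molecules.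

Where does the step lead? The step has a -55.1 kcal/mol reaction energy in electronic energy between the minima at the two ends of the path at B3LYP-D3(BJ)/def2-SVP in the gas phase. It has a -61.4 kcal/mol reaction energy in electronic energy between the minima at the two ends of the path at ωB97M-V/def2-TZVP//B3LYP-D3(BJ)/def2-SVP in the gas phase.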